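Let us begin at the reactant end of the path, with the anion exactly as drawn and every bond in its place. Here is the whole reaction, with labels on the reacting atoms: `C[C:1](=O)[O:2][N-:7][C:4](=[O:3])[C:6](C)(C)CC#N>>C[C:1](=O)[O-:2].C[C:6](C)(CC#N)[N:7]=[C:4]=[O:3]`. As drawn, from left to right, this step is a Lossen rearrangement of an O-acyl hydroxamate anion to an isocyanate and a carboxylate ion.

Now read the left side with me. You see a negative charge on N7, and that nitrogen has two neighbours. One is O2, the single-bonded oxygen of an acetyl group whose carbonyl carbon is C1. The other is C4, a carbonyl carbon that carries O3 as its double-bonded oxygen. C4 is joined to C6, and C6 is a quaternary carbon with two methyl groups and a cyanomethyl arm. Now look at the right side. C6 is joined to N7 there, the atoms N7, C4 and O3 make up the isocyanate, and O2 has left with C1 as the carboxylate ion.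

Compare the two sides and you can list the drawn changes yourself: two bonds break and one forms. C6-N7 forms, C6-C4 breaks and N7-O2 breaks. So C6 swaps C4 for N7 as its partner, and O2 parts from N7. C4-N7 rises to a double bond, as the isocyanate shows. Notice what that asks of N7: it gives up one neighbour and takes on another.

You need two conventions for the numbers: energies are given in electronic energy at B3LYP-D3(BJ)/ma-def2-SVP (with p functions on hydrogen) in a conductor-like polarizable continuum model of water and a barrier is counted from the minimum at the reactant end of the path, unless something else is named; the geometries were optimised in that medium too. Also, bond orders are Wiberg bond orders in the IAO basis.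

Put your eye on C6-N7, C6-C4 and N7-O2. The point at 2% of the stretch of the path in which the bonds change has an electronic energy at B3LYP-D3(BJ)/ma-def2-SVP (with p functions on hydrogen) in a conductor-like polarizable continuum model of water of 10.2 kcal/mol above the minimum at the reactant end of the path, with 2.43 Å for C6-N7 (bond order 0.02), 1.62 Å for C6-C4 (0.86), 1.62 Å for N7-O2 (0.81). Along the path the bonds change in one stage.

Do the bonds change together or one after the other? Along the path N7-O2 changes before C6-N7, and along the path C6-N7 lags behind C6-C4.

Where does the transition state lie? The transition state is reached at 39% of the stretch of the path in which the bonds change.

And how high is that barrier? It comes out as a 27.9 kcal/mol barrier at B3LYP-D3(BJ)/ma-def2-SVP (with p functions on hydrogen) in a conductor-like polarizable continuum model of water, in electronic energy, above the minimum at the reactant end of the path, with a 32.8 kcal/mol barrier at ωB97M-V/def2-TZVP//B3LYP-D3(BJ)/ma-def2-SVP (with p functions on hydrogen) in a conductor-like polarizable continuum model of water, in electronic energy, above the minimum at the reactant end of the path beside it.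

How far have the three bonds come by then? The three forming and breaking bonds have made 48% of their change in bond order at the transition state, on average: by that measure (under 40% early, over 60% late) it is central; where it lies on the way, in per cent of the stretch, is another measure.

Now return to N7 and its bonds to O2 and C6, with C6-C4 beside them. The point at 39% of the stretch of the path in which the bonds change has an electronic energy at B3LYP-D3(BJ)/ma-def2-SVP (with p functions on hydrogen) in a conductor-like polarizable continuum model of water of 27.9 kcal/mol above the minimum at the reactant end of the path, with 2.17 Å for C6-N7 (bond order 0.25), 1.84 Å for C6-C4 (0.48), 2.12 Å for N7-O2 (0.27).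

At 39% of that stretch the path is not yet at its end: the energy there lies 64.5 kcal/mol above the minimum at the product end of the path. The calculation gives a reaction energy of -36.6 kcal/mol at B3LYP-D3(BJ)/ma-def2-SVP (with p functions on hydrogen) in a conductor-like polarizable continuum model of water, in electronic energy, between the minima at the two ends of the path.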